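`Clc1ccc([N:9]=[N+:2]=[N-:4])cc1.NC(=O)[CH:7]=[CH2:3]`

The bonds of this step change in a ring of five reacting atoms at the saddle point: N9, N2 and N4 from one molecule, C7 and C3 from the other. With these labels in place, the reaction reads `Clc1ccc([N:9]=[N+:2]=[N-:4])cc1.NC(=O)[CH:7]=[CH2:3]>>NC(=O)[C@H:7]1[N:4]=[N:2][N:9](c2ccc(Cl)cc2)[CH2:3]1`. The step drawn here, read from left to right, is a 1,3-dipolar cycloaddition of an azide to an alkene.

What does the azide bring to that ring? The azide `[N-:4]=[N+:2]=[N:9]c1ccc(Cl)cc1` is a benzene ring with a chlorine atom para to a chain of three nitrogen atoms. That chain runs N9, N2, N4. N9 is bonded to the benzene ring, N2 bears the formal positive charge, and N4 stands at the open end of the chain with the formal negative charge.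

What does the alkene bring? The alkene `[CH2:3]=[CH:7]C(N)=O` is acrylamide, and its double bond joins C7 and C3. C3 is a methylene end with two hydrogens and no further group. C7 carries one hydrogen and the carbonyl carbon of a primary amide group.

Which bonds change? Two bonds form, and none breaks. N9-C3 forms between the nitrogen that bears the benzene ring and the methylene end. N4-C7 forms between the open end of the chain and the carbon that bears the amide group. Each substituted atom is therefore paired with a partner atom that bears no group. C3-C7 drops to a single bond, and N9-N2 drops to a single bond. N4-N2 is drawn as a double bond on both sides of the arrow.

What stands on the ring atoms in the product? The product `NC(=O)[C@@H:7]1[CH2:3][N:9](c2ccc(Cl)cc2)[N:2]=[N:4]1` holds N9, N2, N4, C7 and C3 in one closed ring, and its drawing carries no formal charges. N9 keeps the chlorine-bearing benzene ring and is bonded to N2 and C3. N2 and N4 bear no group. C3 remains a methylene unit, and it stands between N9 and C7. C7 keeps its hydrogen and the amide group, and is bonded to N4 and C3. It is a stereocentre in the product, drawn in one configuration.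

Counted from the complex of the two partners, the energies are electronic, at B3LYP-D3(BJ)/def2-SVP in the gas phase; how far a bond has come is measured by the share made of its change in Wiberg bond order from end to end of the path. The step has a barrier of 18.5 kcal/mol and a reaction energy of -23.0 kcal/mol. At the saddle point N9-C3 measures 2.09 Å (bond order 0.35) and N4-C7 measures 2.21 Å (bond order 0.32). The 434 steps of its class, computed alike, have a median of 35% for how far the two forming bonds have come at the saddle point, and eight of ten lie between 26% and 39%; here it is 35% on the mean: this step lies inside that span. Of these steps the half with a reaction energy of -21.0 kcal/mol or under has its saddle points at a median of 34%, the other half at 37%: in this class the bonds have come less far at the saddle points of the more downhill steps; this step is of the more downhill half. Taken class by class, 87 classes computed alike: the classes' saddle points lie at a median of 27% in the third with the most downhill median reaction energies (-107.9 kcal/mol to -31.5 kcal/mol), 39% in the middle third, 51% in the third at the uphill end (-9.5 kcal/mol to +39.7 kcal/mol); this step's class, at -21.0 kcal/mol, belongs to the middle third; for related steps textbooks know this direction, the more downhill the earlier the saddle point, as the Hammond postulate. A next step of this step's class has 9 points to allow for around the class's median: eight of ten or more of its steps keep within that; less far the more downhill that next step is.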